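Take the bonds that have to change in `[CH3:4][OH:5].Clc1ccc([N:9]=[CH2:7])cc1>>[CH2:4]=[O:5].Clc1ccc([NH:9][CH3:7])cc1`: H4-C4 and O5-H5 break, while H4-C7 and H5-N9 form. The step drawn here, read from left to right, is an uncatalysed transfer of two hydrogens from an alcohol to an imine. Read the drawing with me. H4 starts on C4 and ends on C7, and H5 starts on O5 and ends on N9. C4-O5 rises to a double bond, and C7-N9 drops to a single bond. The benzene ring with its chlorine is drawn alike on both sides.

What do you have to work with? You have a saddle point and the minima on both sides, all optimised at B3LYP-D3(BJ)/def2-SVP, and each of the other levels you meet today is a single point on those geometries. So what can you ask? How high is the barrier at the geometry's own level, what is the reaction energy there, and how far do these numbers differ from level to level?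

Unless something else is named, an energy here is an electronic energy at B3LYP-D3(BJ)/def2-SVP in the gas phase, and a barrier is counted from the separated molecules. For this step, the calculation finds a 17.2 kcal/mol barrier in electronic energy above the separated molecules at B3LYP-D3(BJ)/def2-SVP in the gas phase. Beside it stands a reaction energy in electronic energy between the separate, relaxed molecules of the two sides at B3LYP-D3(BJ)/def2-SVP in the gas phase that comes to -9.2 kcal/mol.

Now for the single points, one functional after another. What do you get with the same basis set at the next level? You get a 21.9 kcal/mol barrier in electronic energy above the separated molecules at B3LYP/def2-SVP//B3LYP-D3(BJ)/def2-SVP in the gas phase. In electronic energy in the gas phase, the change from B3LYP-D3(BJ)/def2-SVP to B3LYP/def2-SVP//B3LYP-D3(BJ)/def2-SVP raises the barrier, counted from the separated molecules, by 4.7 kcal/mol. Its partner is a reaction energy in electronic energy between the separate, relaxed molecules of the two sides at B3LYP/def2-SVP//B3LYP-D3(BJ)/def2-SVP in the gas phase that comes to -8.7 kcal/mol.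

Keep that basis set and change the functional: what then? Here you read a 21.9 kcal/mol barrier in electronic energy above the separated molecules at ωB97X-D/def2-SVP//B3LYP-D3(BJ)/def2-SVP in the gas phase. In electronic energy in the gas phase, the change from B3LYP-D3(BJ)/def2-SVP to ωB97X-D/def2-SVP//B3LYP-D3(BJ)/def2-SVP raises the barrier, counted from the separated molecules, by 4.7 kcal/mol. With it comes a reaction energy in electronic energy between the separate, relaxed molecules of the two sides at ωB97X-D/def2-SVP//B3LYP-D3(BJ)/def2-SVP in the gas phase that comes to -10.5 kcal/mol.

Now hold this functional and change the basis set. Which numbers appear? On those geometries you now find a 27.0 kcal/mol barrier in electronic energy above the separated molecules at ωB97X-D/def2-TZVP//B3LYP-D3(BJ)/def2-SVP in the gas phase. In electronic energy in the gas phase, the change from B3LYP-D3(BJ)/def2-SVP to ωB97X-D/def2-TZVP//B3LYP-D3(BJ)/def2-SVP raises the barrier, counted from the separated molecules, by 9.8 kcal/mol. Next to that you have a reaction energy in electronic energy between the separate, relaxed molecules of the two sides at ωB97X-D/def2-TZVP//B3LYP-D3(BJ)/def2-SVP in the gas phase that comes to -7.6 kcal/mol.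

And with a third basis set? Write down a 27.0 kcal/mol barrier in electronic energy above the separated molecules at ωB97X-D/6-311+G(d,p)//B3LYP-D3(BJ)/def2-SVP in the gas phase. In electronic energy in the gas phase, the change from B3LYP-D3(BJ)/def2-SVP to ωB97X-D/6-311+G(d,p)//B3LYP-D3(BJ)/def2-SVP raises the barrier, counted from the separated molecules, by 9.8 kcal/mol. The two sides of the drawing then give a reaction energy in electronic energy between the separate, relaxed molecules of the two sides at ωB97X-D/6-311+G(d,p)//B3LYP-D3(BJ)/def2-SVP in the gas phase that comes to -7.4 kcal/mol.

Another functional remains, so what does it give you for the same saddle point? The calculation puts there a 28.9 kcal/mol barrier in electronic energy above the separated molecules at ωB97M-V/def2-TZVP//B3LYP-D3(BJ)/def2-SVP in the gas phase. In electronic energy in the gas phase, the change from B3LYP-D3(BJ)/def2-SVP to ωB97M-V/def2-TZVP//B3LYP-D3(BJ)/def2-SVP raises the barrier, counted from the separated molecules, by 11.7 kcal/mol. For the two sides you note a reaction energy in electronic energy between the separate, relaxed molecules of the two sides at ωB97M-V/def2-TZVP//B3LYP-D3(BJ)/def2-SVP in the gas phase that comes to -6.3 kcal/mol.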